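How far apart do the two barriers of a step like this one stand, and what margin do I keep on the next step of its kind?

Start with the drawing, `C/[C:1](O)=[C:5](/O)[NH:6][C:8](N)=O>>[H]/[N:6]=[C:5](\O)[C:1](C)(O)[C:8](N)=O`, and with what sits on the reacting atoms. The reactant is one open-chain molecule. C1 and C5 are the two ends of a carbon-carbon double bond; C1 bears a methyl group and a hydroxyl group, and C5 bears a hydroxyl group and N6. N6 carries one hydrogen and links C5 to C8, a carbonyl carbon that also bears an amino group. Neither C1 nor C5 bears a hydrogen, and the one on N6 is the only hydrogen on the reacting atoms.

The bonds that change in this step: a carbon-carbon bond forms, a carbon-nitrogen bond breaks, a carbon-nitrogen single bond becomes a double bond and a carbon-carbon double bond becomes a single bond; the members of its class, steps that start from one molecule, drawn from two public data sets and recomputed here, share this pattern. Membership goes by the changing bonds and by which of them share an atom, not by what else the molecule bears; the largest member has 10 non-hydrogen atoms.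

Now the step itself, label by label. N6-C8 breaks, and C8-C1 forms as a new bond. N6-C5 rises to a double bond, and C5-C1 drops to a single bond. At the saddle point the reacting atoms C1, C5, N6 and C8 form a ring of four atoms. In the product C1 now carries C8 beside its methyl and hydroxyl groups, and N6 now bears its hydrogen and a double bond to C5 and nothing else.

The two barriers told here count from the minimum at the reactant end of the path; in this class one molecule passes through the saddle point; all at B3LYP-D3(BJ)/def2-SVP, geometries and harmonic frequencies too, as an ideal gas at 298.15 K and 1 atm. To reach a free energy of activation the electronic barrier is corrected for zero-point energy, for thermal enthalpy and, through minus the temperature times its change, for entropy. -0.5 kcal/mol: that is the correction of this step, whose barrier is 57.0 kcal/mol in electronic energy and 56.5 kcal/mol in free energy. 194 steps counted for the class: a median correction of -1.7 kcal/mol, four in five between -3.4 kcal/mol and -0.6 kcal/mol; this step's correction lies over that range. Taking 1.7 kcal/mol off the electronic barrier of each of these steps gave the one in free energy to within 1.7 kcal/mol in at least four cases in five: the margin to keep. The rule's answer for this step is 55.3 kcal/mol, the calculated barrier 56.5 kcal/mol; they part by 1.2 kcal/mol: inside the margin; the margin is the greater distance from the median to an end of the range, so a step past the end nearer the median may still fall inside it.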